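`c1cncc(-c2nn3c(-c4cccc[c:2]4[I:1])nnc3s2)c1.[Cu:3]<-1([N:4]2C(CCC2)=O)<-[n]2ccccc2-c2[n]1cccc2`

Start with the organic partner, an aryl iodide. You see iodine I1 bound to C2 of a benzene ring, and the ring carbon beside C2 holds a fused heteroaryl group: its triazole ring is bonded to the benzene ring, and its thiadiazole ring carries a pyridine ring. Here are that aryl iodide and its partner, a copper complex, together with the product form: `c1cncc(-c2nn3c(-c4cccc[c:2]4[I:1])nnc3s2)c1.[Cu:3]<-1([N:4]2C(CCC2)=O)<-[n]2ccccc2-c2[n]1cccc2>>[Cu:3]<-1([c:2]2ccccc2-c2nnc3sc(nn32)-c2cnccc2)(<-[n]2c(cccc2)-c2[n]1cccc2)([I:1])[N:4]1CCCC1=O`. What sits on the metal? At the start Cu3 bears bipyridine and a deprotonated pyrrolidinone. The amide nitrogen N4 lies in a pyrrolidinone ring, and both nitrogens of the bipyridine stay on Cu3 throughout. The two molecules lie together as one complex at the start, and the aryl halide is not yet bound to Cu3 at the start, and its approach is part of the climb. What is going on here? What happens here is the cleavage of an aryl-halogen bond at a neutral copper complex, an oxidative addition. By the drawing, Cu3-C2 and Cu3-I1 form while C2-I1 breaks. Both energies and geometries stem from OrbMol v2, a neural network potential. All three points were computed with paired spins, as a singlet.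

The forecaster had the structures, the type of step, the method and a remark on the start, and no number. The forecaster began with the metal, a neutral and electron-rich copper centre, and reasoned that the bipyridine and the anionic nitrogen N4 both pushed electron density onto it, which favoured attack on the carbon-iodine bond. The fused, nitrogen-rich group beside C2 looked helpful too, for it withdrew electrons and lowered the carbon-iodine antibonding orbital, although it added bulk, twisted out of the ring plane and perhaps offered the metal some secondary contact through its nitrogens. Against this the forecaster set the intrinsic cost of drawing electrons out of the filled d shell of the metal, and the crowding of the product. The start was a stabilised encounter complex, and the forecaster therefore charged the full cost of distorting the aryl iodide and bending the arrangement at copper (mistakenly taken as almost linear, though Cu3 is three-coordinate) to the barrier, which was judged substantial. The product gained strong Cu3-C2 and Cu3-I1 bonds and lost the weak C2-I1 bond, yet the oxidised copper seemed only modestly stable, and the forecaster placed the product uphill. The forecaster reasoned that an uphill step pointed to a fairly late saddle point, with C2, I1 and Cu3 in a triangle, Cu3-C2 almost formed and C2-I1 clearly stretched.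

Now turn to the calculation, and keep that reasoning in mind. OrbMol v2 approximates ωB97M-V/def2-TZVPD, and a small network taught at that level on similar steps corrected its electronic energies. The electronic energies hold no zero-point energy. The measure is gas-phase electronic energy, from the starting minimum, where nothing else is named. The step faces a 21.1 kcal/mol barrier in electronic energy. One conformer and arrangement of the partners was followed, and a lower one may exist. The forecast of 26.0 kcal/mol for the barrier in electronic energy was 4.9 kcal/mol too high. And the end of the step? The second minimum sits 16.9 kcal/mol above the first in electronic energy. The guess for end minus start in electronic energy, 9.0 kcal/mol, was 7.9 kcal/mol too low. That leaves 4.2 kcal/mol in electronic energy for the reverse step. The step also carries a free energy barrier of 19.5 kcal/mol at 298 K and one atmosphere (low modes treated after Grimme), and the free energy of the step at 298 K comes to 14.4 kcal/mol. The correction enters the electronic energy only, and the thermal terms are the potential's own.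

What does the transition state look like? At the saddle point Cu3-I1 is 2.52 Å, in the product form 2.47 Å. Cu3-N4 is 1.99 Å at the transition state and 1.93 Å in the product form. The angle C2-Cu3-I1 goes from 61° in the transition state to 83° in the product form. At the saddle point the angle N4-Cu3-C2 is 94°, in the product form 87°. Cu3-C2 runs from 2.10 Å at the transition state to 1.90 Å in the product form. The forecast of 2.02 Å for Cu3-C2 in the transition state proved 0.08 Å too short. At the transition state C2-I1 measures 2.37 Å; it is 2.09 Å in the reactant form and 2.94 Å in the product form. The guess for C2-I1 in the transition state, 2.40 Å, came out 0.03 Å too long. At the end of this step one nitrogen of the chelating ligand is held only loosely by copper.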